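Start with the ring of atoms in which the bonds change, and to find that ring you need the reaction in front of you: `COC(=O)[N:2]=[N+:9]=[N-:5].C[CH:6]=[CH2:8]>>COC(=O)[N:2]1[N:9]=[N:5][CH2:8][C@H:6]1C`. On the left, N2 carries the methoxycarbonyl group and is bonded to N9, and N9 is bonded to the end atom N5. In the alkene, C6 carries the methyl group and C8 is the methylene end. Which atoms have to meet? Read the product: N2 is joined to C6 and N5 to C8, so two bonds form, N2-C6 and N5-C8. C6-C8 drops to a single bond, and N2-N9 drops to a single bond. At the saddle point the reacting atoms form a ring of five atoms: N2, N9, N5, C8 and C6. The step drawn here, read from left to right, is a 1,3-dipolar cycloaddition of an azide to an alkene.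

That leaves you with open questions. How high does the saddle point stand above the two separated molecules? How much energy lies between the two sides of the reaction? And how far does each number differ from one level of theory to another?

The saddle point and the minima on both sides were optimised at B3LYP-D3(BJ)/def2-SVP, and each other level you meet below is a single point on those geometries. What follows is electronic energy at B3LYP-D3(BJ)/def2-SVP in the gas phase, with each barrier counted from the separated molecules, wherever nothing else is named. What is the climb at the geometry's own level? The calculation gives a barrier of 12.6 kcal/mol in electronic energy above the separated molecules at B3LYP-D3(BJ)/def2-SVP in the gas phase. And the two sides of the reaction? Between them stands a reaction energy of -30.7 kcal/mol in electronic energy between the separate, relaxed molecules of the two sides at B3LYP-D3(BJ)/def2-SVP in the gas phase.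

Now strike the dispersion term from the level and keep the geometries. What comes out? This single point carries a barrier of 18.6 kcal/mol in electronic energy above the separated molecules at B3LYP/def2-SVP//B3LYP-D3(BJ)/def2-SVP in the gas phase. For the two sides, you read a reaction energy of -24.9 kcal/mol in electronic energy between the separate, relaxed molecules of the two sides at B3LYP/def2-SVP//B3LYP-D3(BJ)/def2-SVP in the gas phase. At B3LYP-D3(BJ)/def2-SVP, in electronic energy, the D3(BJ) dispersion term lowers the barrier, counted from the separated molecules, by 6.0 kcal/mol.

Last, change the functional and the basis set in one move. What does that single point say? The step now has a barrier of 19.1 kcal/mol in electronic energy above the separated molecules at M06-2X/6-311+G(d,p)//B3LYP-D3(BJ)/def2-SVP in the gas phase. For the two sides, it carries a reaction energy of -33.7 kcal/mol in electronic energy between the separate, relaxed molecules of the two sides at M06-2X/6-311+G(d,p)//B3LYP-D3(BJ)/def2-SVP in the gas phase. Going from B3LYP-D3(BJ)/def2-SVP to M06-2X/6-311+G(d,p)//B3LYP-D3(BJ)/def2-SVP, in electronic energy in the gas phase, raises the barrier, counted from the separated molecules, by 6.5 kcal/mol.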